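What happens to the azide group in this molecule, and in which order do the bonds change?

Let us read the drawing together, with both sides in view: `CN(C)C(=O)[C:2]1=[CH:8]CCC[C@H:4]1[N:6]=[N+:7]=[N-:9]>>CN(C)C(=O)[C:2]1=[CH:4]CCC[C@@H:8]1[N:9]=[N+:7]=[N-:6]`. The ring has six atoms. On the left, C2 carries the dimethylamide group and is double-bonded to C8, which carries one hydrogen. The other ring neighbour of C2 is C4, which carries one hydrogen and the azide chain, joined to the ring through N6. That chain runs N6, N7, N9, with a formal positive charge on N7 and a formal negative charge on N9. Three methylene groups link C8 to C4 the long way round the ring. On the right, the chain stands on C8 and is joined through N9, the formal negative charge sits on N6, and the ring double bond lies between C2 and C4. C2 itself keeps its dimethylamide group. It stands between C4 and C8, so the azide chain ends up on the other ring neighbour of C2.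

The step drawn here, read from left to right, is a [3,3]-sigmatropic shift of an allylic azide (Winstein rearrangement). The two sides of this step are mirror images of one molecule, which a drawing without stereo marks does not show: the step is degenerate.

Now the bonds, as the drawing has them. N9-C8 forms and N6-C4 breaks. C2-C8 drops to a single bond, and C4-C2 rises to a double bond.

Two conventions serve for the numbers to come. Barriers are counted from the minimum at the reactant end of the path; unless something else is named they are given in electronic energy, in the gas phase, at B3LYP-D3(BJ)/def2-SVP. Charges are IAO charges and bond orders are Wiberg bond orders in the IAO basis.

Let us walk along the path and keep our eyes on two pairs of atoms, N9 with C8 and N6 with C4. 50% into the stretch of the path in which the bonds change, the electronic energy at B3LYP-D3(BJ)/def2-SVP in the gas phase stands at 26.1 kcal/mol above the minimum at the reactant end of the path; N9-C8 is 2.19 Å long (bond order 0.30), N6-C4 is 2.18 Å long (0.31).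

Where does the transition state lie? The transition state lies at 52% of the stretch of the path in which the bonds change. Judged by how far the bond changes have come at the transition state, 52% on average (under 40% early, over 60% late), the transition state is central; the per cent of the stretch says where it lies on the way, which is another measure.

The climb comes out as a 26.1 kcal/mol barrier in electronic energy above the minimum at the reactant end of the path at B3LYP-D3(BJ)/def2-SVP in the gas phase. Beside it stands a 28.6 kcal/mol barrier in electronic energy above the minimum at the reactant end of the path at ωB97M-V/def2-TZVP//B3LYP-D3(BJ)/def2-SVP in the gas phase.

Do N6-C4 and N9-C8 change together, or one after the other? Along the path N6-C4 changes before N9-C8. N6-C4 reaches half of its change at 36% of the stretch of the path in which the bonds change, and N9-C8 reaches half of its change at 64% of that stretch.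

Now return to the same two pairs, N9 with C8 and N6 with C4. 76% into the stretch of the path in which the bonds change, the electronic energy at B3LYP-D3(BJ)/def2-SVP in the gas phase stands at 21.5 kcal/mol above the minimum at the reactant end of the path; N9-C8 is 1.85 Å long (bond order 0.60), N6-C4 is 2.47 Å long (0.11).

The point at 76% of that stretch is not the path's end: its energy stands 16.6 kcal/mol above the minimum at the product end of the path. The calculation gives a reaction energy in electronic energy between the minima at the two ends of the path at B3LYP-D3(BJ)/def2-SVP in the gas phase that comes to 4.9 kcal/mol.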